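`Cc1nc(Nc2c[n:6]cc3c2cccc3)c(c(C)c1O)C.[CH3:2][Br:9]`

Two bonds matter here, N6-C2 and C2-Br9, and the reaction as drawn carries both: `Cc1nc(Nc2c[n:6]cc3c2cccc3)c(c(C)c1O)C.[CH3:2][Br:9]>>c1(c(C)nc(c(c1C)C)Nc1c2ccccc2c[n+:6](c1)[CH3:2])O.[Br-:9]`. N6-C2 forms and C2-Br9 breaks. The substrate holds two ring nitrogens, and N6 is the one in the fused two-ring part of the molecule. Its partner, the bromomethane, brings the methyl carbon C2. In the product N6 bears C2 and a formal positive charge, and Br9 stands alone as bromide. As drawn, the step is a displacement of halide from an alkyl halide by the ring nitrogen of a pyridine-type heteroarene.

How high is the barrier of this step? Does its number change with the kind of energy quoted? And from what is it counted? One convention covers the answers: barriers count from the isolated molecules, in gas-phase electronic energy, unless said otherwise. The structures and energies stem from the neural network potential OrbMol v2. On that convention the saddle point comes out with a barrier of 24.6 kcal/mol in electronic energy above the isolated molecules. The path started from a single initial conformer.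

Now the kind of energy. In the treatment of low modes after Grimme, the entropy of each vibration lies between that of a harmonic oscillator and that of a free rotor, closer to the rotor the softer the vibration, while zero-point energy and enthalpy stay harmonic. The same saddle point then carries a barrier of 36.8 kcal/mol in free energy (298 K and 1 atm, low modes after Grimme) above the isolated molecules. Free energy instead of electronic energy raises the barrier from the isolated molecules by 12.2 kcal/mol.

Now the other zero, with the two partners taken as one unit and their separation left out of the count. In electronic energy the saddle point stands at a barrier of 27.5 kcal/mol in electronic energy above the two partners' complex. Put beside the first number, counting from the two partners' complex instead of the separated molecules puts 2.9 kcal/mol on the electronic barrier. The free-energy counterpart is a barrier of 30.3 kcal/mol in free energy above the two partners' complex. The potential mimics ωB97M-V with def2-TZVPD.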